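`C=C/[CH:7]=[N+:8](/C)[O-:6].C1C[C:9](=[O:1])C1`

The first partner is built around C7, which carries a vinyl group and one hydrogen and is double-bonded to N8. N8 bears a methyl group and the formal positive charge, and O6, singly bonded to N8, bears the formal negative charge. The second partner is cyclobutanone, a ring of four carbon atoms with a carbonyl group in it. C9 is the carbonyl carbon, double-bonded to O1 and flanked by two ring methylene groups.

As drawn, the step reads `C=C/[CH:7]=[N+:8](/C)[O-:6].C1C[C:9](=[O:1])C1>>C=C[C@H:7]1[N:8](C)[O:6][C:9]2(CCC2)[O:1]1`. As drawn, from left to right, this step is a 1,3-dipolar cycloaddition of a nitrone to a carbonyl group. The reacting ends of the nitrone are C7 and O6, with N8 between them, and the carbonyl group offers C9 and O1. Two bonds form, C7-O1 and O6-C9. C7-N8 drops to a single bond, and O1-C9 drops to a single bond. The product holds a new ring of five atoms, joined at one shared carbon to the ring of four carbon atoms. That new ring runs through C7, N8, O6, C9 and O1. The vinyl group stays on C7, the methyl group stays on N8, and the formal charges on N8 and O6 are gone. What the drawing leaves open is how high the path climbs and where on it the saddle point lies.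

In what follows, barriers are counted from the complex of the two partners; unless something else is named they are given in electronic energy, in the gas phase, at B3LYP-D3(BJ)/def2-SVP. Bond orders are Wiberg bond orders in the IAO basis and charges are IAO charges. The atoms to read along the path are the pairs C7 and O1, O6 and C9: at 4% of the stretch of the path in which the bonds change the electronic energy at B3LYP-D3(BJ)/def2-SVP in the gas phase is 5.5 kcal/mol above the complex of the two partners, with C7-O1 at 2.57 Å (bond order 0.03), O6-C9 at 2.37 Å (0.09).

Where does the transition state lie? The transition state lies at 61% of the stretch of the path in which the bonds change. How far have the two forming bonds come at that point? The two forming bonds have made 49% of their change in bond order at the transition state, on average: by that measure (under 40% early, over 60% late) it is central; where it lies on the way, in per cent of the stretch, is another measure. How high is that saddle point? The climb comes out as a barrier of 21.4 kcal/mol in electronic energy above the complex of the two partners at B3LYP-D3(BJ)/def2-SVP in the gas phase. Beside it stands a barrier of 18.7 kcal/mol in electronic energy above the complex of the two partners at ωB97M-V/def2-TZVP//B3LYP-D3(BJ)/def2-SVP in the gas phase.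

The same pairs, C7 and O1, O6 and C9, are the ones to read again: at 75% of the stretch of the path in which the bonds change the electronic energy at B3LYP-D3(BJ)/def2-SVP in the gas phase is 18.7 kcal/mol above the complex of the two partners, with C7-O1 at 1.84 Å (bond order 0.53), O6-C9 at 1.62 Å (0.72). The point at 75% of that stretch is not the path's end: its energy stands 16.4 kcal/mol above the minimum at the product end of the path. For the whole step the calculation finds a 2.3 kcal/mol reaction energy in electronic energy between the minima at the two ends of the path at B3LYP-D3(BJ)/def2-SVP in the gas phase. B3LYP-D3(BJ)/def2-SVP puts this step's reaction energy too high: on the same geometries ωB97M-V/def2-TZVP gives -6.9 kcal/mol. In electronic energy the step is therefore downhill, not uphill.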